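The aldehyde `[O:8]=[CH:1]c1ccccc1Cl` carries a chloroaryl ring on its carbonyl carbon C1, with the chlorine on the ring position next to the point of attachment. C1 also bears a hydrogen and is double-bonded to O8. The ketene `O=[C:4]=[CH:9]F` has a fluorine and a hydrogen on its terminal carbon C9, and its central carbon C4 bears the ketene oxygen. The reaction joins these two molecules: `O=[C:4]=[CH:9]F.Clc1ccccc1[CH:1]=[O:8]>>O=[C:4]1[C@H:9](F)[C@H:1](c2ccccc2Cl)[O:8]1`. C9-C1 forms and C4-O8 forms. C9-C4 drops to a single bond, and C1-O8 drops to a single bond. The product is a lactone whose ring has four atoms. In it the ketene oxygen remains the carbonyl oxygen on C4, and O8 becomes the ring oxygen. C9 keeps its fluorine and its hydrogen, and C1 keeps the chloroaryl ring and its hydrogen.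

Two rival paths start from these molecules and share all four bond changes. They go by the names of their products, the cis lactone `O=[C:4]1[O:8][C@@H:1](c2ccccc2Cl)[C@H:9]1F` and the trans lactone `O=[C:4]1[O:8][C@@H:1](c2ccccc2Cl)[C@@H:9]1F`. As drawn, the two products differ in the configuration at C9 alone.

The forecaster reasoned that the chloroaryl ring would lie over the ketene carbonyl on the cis lactone path. It thought that the ring would enjoy an attractive contact with that carbonyl. The forecaster judged that the fluorine on C9 would be too compact to cost much beside the ring. It argued that the trans arrangement would forfeit the contact and would gain little relief. The forecaster expected that the cis lactone path would have the lower barrier, and it guessed a size for the gap between the two.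

As for the energies, energies are given in electronic energy at ωB97M-V/def2-TZVP//B3LYP-D3(BJ)/def2-SVP in the gas phase, unless something else is named, and a barrier is counted from the separated molecules. The blind forecast that the cis lactone path would have the lower barrier does not hold: the barrier in electronic energy above the separated molecules at ωB97M-V/def2-TZVP//B3LYP-D3(BJ)/def2-SVP in the gas phase on the cis lactone path, 11.4 kcal/mol, is higher than that on the trans lactone path, 10.0 kcal/mol. On the size of the gap, the blind forecast of 1.5 kcal/mol for the gap by which the cis lactone path would lie below the other, both barriers taken in electronic energy above the separated molecules at ωB97M-V/def2-TZVP//B3LYP-D3(BJ)/def2-SVP in the gas phase, came out 2.9 kcal/mol too large.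

With both barriers stated, the structures at the two saddle points come next. Each saddle point holds the two forming bonds, C9-C1 and C4-O8, somewhere between the separate molecules and the finished ring. The optimised structures place C9-C1 at 2.46 Å and C4-O8 at 1.80 Å at the transition state of the cis lactone path. For the rival structure, the calculation has C9-C1 at 2.60 Å and C4-O8 at 1.75 Å at the transition state of the trans lactone path.

A second measure of these structures is the bond order, and by bond order is meant the Wiberg bond order in the IAO basis, at B3LYP-D3(BJ)/def2-SVP. Does that measure tell the two saddle points apart? The mean share of their change in bond order that the two forming bonds have made at the transition state of the trans lactone path, 29%, and that at the transition state of the cis lactone path, 29%, are about the same. On the position along the path, the transition state is early in both paths. The synchronicity of each saddle point is the next quantity to set side by side. The synchronicity at the transition state of the trans lactone path, 0.60, is smaller than that at the transition state of the cis lactone path, 0.69.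

At the end of each path stands one of the two lactones, and the energies of those two products can now be compared. The reaction energy in electronic energy between the separate, relaxed molecules of the two sides at ωB97M-V/def2-TZVP//B3LYP-D3(BJ)/def2-SVP in the gas phase on the trans lactone path, -44.1 kcal/mol, and that on the cis lactone path, -44.2 kcal/mol, are about the same.

That leaves the comparison of the two paths as a whole. In the calculation, the trans lactone path is favoured over the cis lactone path, of the paths computed. The barrier in electronic energy above the separated molecules at ωB97M-V/def2-TZVP//B3LYP-D3(BJ)/def2-SVP in the gas phase of the cis lactone path lies 1.4 kcal/mol above that of the trans lactone path.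

Does the C9-C1 distance at the transition state go along with the barrier in this pair?

In this pair the lower barrier in electronic energy above the separated molecules at ωB97M-V/def2-TZVP//B3LYP-D3(BJ)/def2-SVP in the gas phase goes with the longer C9-C1 distance at the transition state.

One more comparison remains, on the method that produced the geometries. The barrier in electronic energy above the separated molecules at B3LYP-D3(BJ)/def2-SVP in the gas phase on the trans lactone path, 4.6 kcal/mol, is lower than that on the cis lactone path, 6.5 kcal/mol.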